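`Cl[C:7][CH2:1]Cc1ccccc1`

H1-C7 has to form and H1-C1 has to break: that is what `Cl[C:7][CH2:1]Cc1ccccc1>>Cl/[CH:7]=[CH:1]/Cc1ccccc1` asks for. I read the left side. C7 has two neighbours there, the chlorine and C1, and it carries no hydrogen. C1 has four neighbours: C7, H1, another hydrogen and a methylene carbon. That methylene carbon joins C1 to a phenyl ring.

I read the right side. C7 has three neighbours now: the chlorine, C1 and the former H1. C1 has three: C7, one hydrogen and the same methylene carbon. C1-C7 rises to a double bond. The chlorine stays on C7. The phenyl ring has six carbons on both sides, and the methylene group is drawn alike on both sides. No formal charge appears on either side. The atom count matches too, so nothing enters and nothing leaves. H1 is the one atom that changes its partner: it moves from C1 to the neighbouring carbon C7.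

The step drawn here, read from left to right, is a 1,2-shift of hydrogen in a singlet carbene.

I fix my terms. Barriers are counted from the minimum at the reactant end of the path; unless something else is named they are given in electronic energy, in the gas phase, at B3LYP-D3(BJ)/def2-SVP. By bond order is meant the Wiberg bond order in the IAO basis.

I watch H1 and its two bonds, H1-C1 and H1-C7. 49% into the stretch of the path in which the bonds change, the electronic energy at B3LYP-D3(BJ)/def2-SVP in the gas phase stands at 9.5 kcal/mol above the minimum at the reactant end of the path; H1-C7 is 1.35 Å long (bond order 0.41), H1-C1 is 1.28 Å long (0.50).

Where does the transition state lie? The transition state lies at 53% of the stretch of the path in which the bonds change.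

How high is that saddle point? The calculation gives a barrier in electronic energy above the minimum at the reactant end of the path at B3LYP-D3(BJ)/def2-SVP in the gas phase that comes to 9.7 kcal/mol. Beside it stands a barrier in electronic energy above the minimum at the reactant end of the path at ωB97M-V/def2-TZVP//B3LYP-D3(BJ)/def2-SVP in the gas phase that comes to 9.0 kcal/mol.

How far have the bond changes come there? Judged by how far the bond changes have come at the transition state, 46% on average (under 40% early, over 60% late), the transition state is central; the per cent of the stretch says where it lies on the way, which is another measure.

I note the shape and move on. The path has a single stage.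

I stay with H1 and look again at H1-C7 and H1-C1. 99% into the stretch of the path in which the bonds change, the electronic energy at B3LYP-D3(BJ)/def2-SVP in the gas phase stands at 18.2 kcal/mol below the minimum at the reactant end of the path; H1-C7 is 1.13 Å long (bond order 0.89), H1-C1 is 1.77 Å long (0.05). At 99% of that stretch the path is not yet at its end: the energy there lies 43.0 kcal/mol above the minimum at the product end of the path. The step carries a reaction energy of -61.2 kcal/mol in electronic energy between the minima at the two ends of the path at B3LYP-D3(BJ)/def2-SVP in the gas phase.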